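Student: In this rearrangement, which bonds change, and how far has each come at the saddle point?

Tutor: Begin with the drawing. The reactant is `[H]/N=[CH:3]\[N:6](C)[NH:2][C:9](=O)O` and the product is `[H]/N=[CH:3]\[NH:2][N:6](C)[C:9](=O)O`. Two nitrogen atoms, N6 and N2, are bonded to each other on both sides of the equation. In the reactant N6 bears a methyl group and the carbon C3, which is doubly bonded to an imine nitrogen. N2 bears a hydrogen atom and C9, the carbon of a carboxylic acid group attached to nitrogen. In the product the two carbons have swapped nitrogens, while the methyl group and the hydrogen atom sit where they were.

That gives four changes. N6-C9 forms and N2-C3 forms. N2-C9 breaks and N6-C3 breaks. The four reacting atoms N6, N2, C3 and C9 make up a ring of four atoms at the transition state.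

A forecaster who saw only the structures went through it as follows. The forecaster pictured both carbons bridging the two nitrogens at once. It reasoned that the trigonal carbons with their pi systems should help the shift, so the barrier should stand below that of a purely alkyl double shift. The forecaster thought that C3 would be the better bridging partner, since the imine pi bond could spread out developing positive character. The forecaster judged that N2-C9 would be stiffened by amide-like delocalisation and reluctant to stretch. The forecaster concluded that N6-C3 should therefore be the further along of the two breaking bonds, and it expected both to be stretched by about the same amount.

Now the picture at the saddle point. The calculation gives 1.48 Å for N6-C9 and 2.31 Å for N2-C3 and 2.43 Å for N2-C9 and 1.52 Å for N6-C3 at the transition state. On the carbon-nitrogen bond to the acid group: the forecast of 1.95 Å for N2-C9 came out 0.48 Å too short. On the carbon-nitrogen bond to the imine carbon: the forecast of 2.05 Å for N6-C3 came out 0.53 Å too long.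

Lengths alone do not tell a share of change, and for that we turn to bond orders; bond orders are Wiberg bond orders in the IAO basis and charges are IAO charges, at B3LYP-D3(BJ)/def2-SVP on the data set's geometries. For the acid carbon, N2-C9 has made 95% of its change in bond order at the transition state, and N6-C9 has made 77% of its change in bond order. For the imine carbon, N6-C3 has made 24% of its change in bond order, and N2-C3 has made 9% of its change in bond order. On the two breaking bonds: the blind forecast that N6-C3 would be further along than N2-C9 at the transition state does not hold: at the transition state, N6-C3 is less advanced than N2-C9. The nitrogen that C9 has left carries a charge of -0.69 e on N2 at the transition state, and beside it stands a charge of 0.58 e on C9. As a measure of how evenly the four bonds share the change, the calculation gives a synchronicity of 0.55 at the transition state. Averaging over them, on average the four forming and breaking bonds stand at 51% of their change in bond order at the transition state.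

Only now the energies, and a word on convention: what follows is electronic energy at B3LYP-D3/TZVP in the gas phase wherever nothing else is named, with each barrier counted from the reactant as the data set optimised it on its own. The RGD1 data set gives the energies, at B3LYP-D3/TZVP; ours, on the set's geometries, are the bond orders and charges, at B3LYP-D3(BJ)/def2-SVP; the set assigned the saddle point to this reaction with a trained classifier, and it reports no path followed from it at a DFT level. For the forward climb the calculation gives a barrier in electronic energy at B3LYP-D3/TZVP in the gas phase (above the reactant as the data set optimised it on its own) that comes to 71.6 kcal/mol. On that height: the blind forecast of 48.0 kcal/mol for the barrier in electronic energy at B3LYP-D3/TZVP in the gas phase (above the reactant as the data set optimised it on its own) came out 23.6 kcal/mol too low. Setting the two sides next to each other, the calculation gives a reaction energy of 0.4 kcal/mol in electronic energy at B3LYP-D3/TZVP in the gas phase (between the molecules of the two sides, each as the data set optimised it on its own). For the way back the calculation gives a reverse barrier in electronic energy at B3LYP-D3/TZVP in the gas phase (above the product as the data set optimised it on its own) that comes to 71.2 kcal/mol.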